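Which atoms make up the ring in which the bonds change in `CN(C)/[CH:8]=[CH:1]/[CH:4]=[CH2:6].C[C:5]#[C:2]C#N>>CN(C)[C@H:8]1[CH:1]=[CH:4][CH2:6][C:2](C#N)=[C:5]1C`? At the saddle point the reacting atoms form a ring of six atoms: C8, C1, C4 and C6 from the diene, C2 and C5 from the alkyne. Reading the drawn structures, C6-C2 and C8-C5 are the two new bonds. C4-C1 rises to a double bond, while C6-C4 and C1-C8 each drop to a single bond. C2-C5 is drawn triple in the reactant and double in the product. C8 carries the dimethylamino group, C2 the cyano group and C5 a methyl group. The step drawn here, read from left to right, is a Diels-Alder reaction with an alkyne as the dienophile.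

A sceptic asks what a barrier for this step is worth until its level is named. The saddle point and the minima on both sides were optimised at B3LYP-D3(BJ)/def2-SVP, and every other level here is a single point on those geometries. So what has to be known? How high is the barrier at each level, and how far does each value stand from that of the geometry's own level?

Energies are given in electronic energy at B3LYP-D3(BJ)/def2-SVP in the gas phase and a barrier is counted from the separated molecules, unless something else is named. What, then, is the starting value? The calculation gives a 16.2 kcal/mol barrier above the separated molecules, in electronic energy at B3LYP-D3(BJ)/def2-SVP in the gas phase. What comes out with the same basis set and the dispersion term left out? That single point yields a 26.3 kcal/mol barrier above the separated molecules, in electronic energy at B3LYP/def2-SVP//B3LYP-D3(BJ)/def2-SVP in the gas phase. And with the dispersion term kept and another basis set? Here the calculation arrives at a 15.2 kcal/mol barrier above the separated molecules, in electronic energy at B3LYP-D3(BJ)/6-31G(d)//B3LYP-D3(BJ)/def2-SVP in the gas phase. Two levels are still untested. One of them returns a 20.2 kcal/mol barrier above the separated molecules, in electronic energy at M06-2X/6-311+G(d,p)//B3LYP-D3(BJ)/def2-SVP in the gas phase. The other returns a 19.6 kcal/mol barrier above the separated molecules, in electronic energy at ωB97X-D/def2-SVP//B3LYP-D3(BJ)/def2-SVP in the gas phase.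

What about the far end of the step, the product against the reactants? The starting value here is a -53.3 kcal/mol reaction energy between the separate, relaxed molecules of the two sides, in electronic energy at B3LYP-D3(BJ)/def2-SVP in the gas phase. In the same order, next comes a -42.4 kcal/mol reaction energy between the separate, relaxed molecules of the two sides, in electronic energy at B3LYP/def2-SVP//B3LYP-D3(BJ)/def2-SVP in the gas phase. Then comes a -55.4 kcal/mol reaction energy between the separate, relaxed molecules of the two sides, in electronic energy at B3LYP-D3(BJ)/6-31G(d)//B3LYP-D3(BJ)/def2-SVP in the gas phase. The fourth entry is a -54.6 kcal/mol reaction energy between the separate, relaxed molecules of the two sides, in electronic energy at M06-2X/6-311+G(d,p)//B3LYP-D3(BJ)/def2-SVP in the gas phase. The series closes with a -61.2 kcal/mol reaction energy between the separate, relaxed molecules of the two sides, in electronic energy at ωB97X-D/def2-SVP//B3LYP-D3(BJ)/def2-SVP in the gas phase.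

Back to the barrier: how large is each gap, and in which direction? Take the dispersion term to begin with: at B3LYP-D3(BJ)/def2-SVP, in electronic energy, the D3(BJ) dispersion term lowers the barrier, counted from the separated molecules, by 10.1 kcal/mol. Next, the basis set: going from B3LYP-D3(BJ)/def2-SVP to B3LYP-D3(BJ)/6-31G(d)//B3LYP-D3(BJ)/def2-SVP, in electronic energy in the gas phase, moves the barrier, counted from the separated molecules, by 1.0 kcal/mol: the two values count as about the same. Two levels remain, and each needs its own answer: going from B3LYP-D3(BJ)/def2-SVP to M06-2X/6-311+G(d,p)//B3LYP-D3(BJ)/def2-SVP, in electronic energy in the gas phase, raises the barrier, counted from the separated molecules, by 4.0 kcal/mol. Finally, going from B3LYP-D3(BJ)/def2-SVP to ωB97X-D/def2-SVP//B3LYP-D3(BJ)/def2-SVP, in electronic energy in the gas phase, raises the barrier, counted from the separated molecules, by 3.4 kcal/mol.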